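Two bonds have to change in `FC(F)(F)[C@@H:6]([C@H:8](F)[CH:2]=[CH2:5])[CH:4]=[CH2:3]>>FC(F)(F)/[CH:6]=[CH:4]\[CH2:3][CH2:5]/[CH:2]=[CH:8]/F`: C5-C3 forms and C8-C6 breaks. Is that all the drawing asks for? It is not. C2-C8 rises to a double bond, C6-C4 rises to a double bond, C5-C2 drops to a single bond and C4-C3 drops to a single bond. C6 carries the trifluoromethyl group and C8 carries the fluorine atom, and both substituents stay on those atoms in the product. The step drawn here, read from left to right, is a Cope rearrangement. At the transition state the reacting atoms form a ring of six atoms, and that ring has the boat shape.

What has to be known next is the height of the pass, and the careful question is what that height is counted from. One saddle point can carry several numbers, all of them correct. Which kind of energy is meant, which zero, which level, which medium? Those choices come first: here the level is ωB97M-V/def2-TZVP//B3LYP-D3(BJ)/def2-SVP in the gas phase, energies are told in electronic energy and a barrier is measured from the reactant at its lowest located minimum, save where something else is named. On that footing, the step faces a barrier that comes to 47.7 kcal/mol above the reactant at its lowest located minimum, in electronic energy at ωB97M-V/def2-TZVP//B3LYP-D3(BJ)/def2-SVP in the gas phase.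

Does the count have another possible start? The minimum at the reactant end of the path is a starting point of its own. The same saddle point then gives a barrier that comes to 46.5 kcal/mol above the minimum at the reactant end of the path, in electronic energy at ωB97M-V/def2-TZVP//B3LYP-D3(BJ)/def2-SVP in the gas phase.

And what does the figure owe to the method? The test is to keep the geometries and change the level. One set of structures, the saddle point and the minima on both sides as optimised at B3LYP-D3(BJ)/def2-SVP, gives a barrier in electronic energy above the reactant at its lowest located minimum in the gas phase of 39.4 kcal/mol at B3LYP-D3(BJ)/def2-SVP, 41.4 kcal/mol at B3LYP/6-31G(d), 38.7 kcal/mol at B3LYP-D3(BJ)/6-31G(d) and 47.7 kcal/mol at ωB97M-V/def2-TZVP. What does each change amount to when set against the geometry's own level? In electronic energy in the gas phase, the change from B3LYP-D3(BJ)/def2-SVP to B3LYP/6-31G(d)//B3LYP-D3(BJ)/def2-SVP raises the barrier, counted from the reactant at its lowest located minimum, by 2.0 kcal/mol. The second comparison starts from the same reference: in electronic energy in the gas phase, the change from B3LYP-D3(BJ)/def2-SVP to B3LYP-D3(BJ)/6-31G(d)//B3LYP-D3(BJ)/def2-SVP moves the barrier, counted from the reactant at its lowest located minimum, by 0.7 kcal/mol: the two values count as about the same.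

Where does the step lead, once the pass is crossed? The last thing to ask for is the energy of the product against the reactant. The step has a 0.9 kcal/mol reaction energy between the minima at the two ends of the path, in electronic energy at ωB97M-V/def2-TZVP//B3LYP-D3(BJ)/def2-SVP in the gas phase. The path shows a -0.6 kcal/mol reaction energy between the minima at the two ends of the path, in electronic energy at B3LYP-D3(BJ)/def2-SVP in the gas phase.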